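On the aldehyde `[O:8]=[CH:1]C1CC1`, the carbonyl carbon C1 carries a cyclopropyl group, one hydrogen and the oxygen O8, and O8 carries nothing further. The cyclopropyl group is a ring of three carbons, and one of those carbons is bonded straight to C1. Butadiene, `[CH2:5]=[CH:9][CH:2]=[CH2:4]`, is a chain of four carbons: C5 and C4 are the methylene ends, and C9 and C2 are the two inner carbons, each with one hydrogen. Butadiene has no substituent at any position. So the one group beyond hydrogen on the reacting atoms is the cyclopropyl group on C1.

The two molecules join at both ends of the butadiene chain. A new bond C5-C1 forms between one methylene end and the carbonyl carbon, and a new bond C4-O8 forms between the other methylene end and the oxygen. C5-C9 drops to a single bond, C2-C4 drops to a single bond, and C1-O8 drops to a single bond. In the middle of the chain, C9-C2 rises to a double bond. Every atom of both molecules stays in the product, and nothing leaves.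

The product is `[CH:2]1=[CH:9][CH2:5][C@@H:1](C2CC2)[O:8][CH2:4]1`, a dihydropyran: a ring of six atoms, five carbons and one oxygen, running O8, C1, C5, C9, C2, C4 and back to O8. Its one double bond lies between C9 and C2. C5 and C4 are now methylene groups of the ring, C5 beside C1 and C4 beside O8. The cyclopropyl group stays whole and ends up on C1, which sits in the ring between O8 and C5. C1 now holds four different things: the cyclopropyl group, a hydrogen, O8 and C5, and the product is drawn as one mirror form at that carbon.

For this reaction's class there is a card, counted over 33 reactions that we computed ourselves; as drawn, each is a hetero-Diels-Alder reaction of a diene with a heterodienophile, and each has a path that joins its two ends; all of them are computed here along the path that takes the endo approach, and pair butadiene or a 1-substituted open-chain diene with an aliphatic aldehyde. A barrier counts from the separated molecules; all energies are electronic, at ωB97M-V/def2-TZVP//B3LYP-D3(BJ)/def2-SVP in the gas phase. Eight of ten barriers of the card lie between 22.6 kcal/mol and 29.4 kcal/mol; the median is 26.2 kcal/mol. How far such an estimate carries, the members show: left out in turn and given the median of the others, they are missed by 2.4 kcal/mol on the mean; for 55% of them the estimate lies within two kcal/mol. Made without this reaction, the estimate is 26.1 kcal/mol. Calculated, the barrier is 29.0 kcal/mol. Against the card's middle eight tenths this barrier lies inside the span. The estimate missed by 2.9 kcal/mol, too low; that is about as large as the card's mean error of 2.4 kcal/mol. At the saddle point, C5-C1 measures 1.99 Å to 2.15 Å in eight of ten of the card's reactions, 2.06 Å by the card's estimate and 2.05 Å in the calculation; C4-O8 measures 1.87 Å to 2.05 Å in eight of ten of the card's reactions, 1.97 Å by the card's estimate and 2.00 Å in the calculation. By how far its bonds have changed, this is a central transition state.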